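`CN(O)[C:5]1(C)[O:9][N:7]=[CH:4]1`

The bond that has to break is C5-O9. Nothing new has to form: the other three bonds between the reacting atoms only change their order. In the starting material `CN(O)[C:5]1(C)[O:9][N:7]=[CH:4]1`, C5 carries a methyl group and the nitrogen of the methylhydroxylamine group, and it is tied to O9 and to C4. Going round, O9 is bonded to N7, and N7 is double-bonded to C4. In the product `CN(O)/[C:5](C)=[CH:4]/[N:7]=[O:9]` the ring is open. C5-C4 rises to a double bond, C4-N7 drops to a single bond, and N7-O9 rises to a double bond, so the chain ends in a nitroso group attached to an alkene. At the saddle point the reacting atoms C5, C4, N7 and O9 form a ring of four atoms.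

For somebody who wants to use such a result, the questions are practical ones. How high is the climb to the ring opening? How far does that number move when the same structures are evaluated at another level? Which side of the step lies lower in energy?

A word on bookkeeping comes before any energy: barriers are counted from the minimum at the reactant end of the path; unless something else is named they are given in electronic energy, in the gas phase, at B3LYP-D3(BJ)/def2-SVP.

As for the climb, on the geometries optimised at B3LYP-D3(BJ)/def2-SVP, the saddle point's and those of the minima on both sides, the barrier in electronic energy above the minimum at the reactant end of the path in the gas phase comes to 12.7 kcal/mol at B3LYP-D3(BJ)/def2-SVP, 12.7 kcal/mol at B3LYP/def2-SVP and 19.4 kcal/mol at ωB97M-V/def2-TZVP.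

Now the two ends of the step. With the geometry's own treatment the calculation gives a reaction energy of -4.0 kcal/mol in electronic energy between the minima at the two ends of the path at B3LYP-D3(BJ)/def2-SVP in the gas phase. Leaving the dispersion term out, the calculation gives a reaction energy of -4.3 kcal/mol in electronic energy between the minima at the two ends of the path at B3LYP/def2-SVP//B3LYP-D3(BJ)/def2-SVP in the gas phase. For the third level the calculation gives a reaction energy of 4.9 kcal/mol in electronic energy between the minima at the two ends of the path at ωB97M-V/def2-TZVP//B3LYP-D3(BJ)/def2-SVP in the gas phase.

That leaves the shifts in the barrier, taken in the same order. The calculation finds that at B3LYP-D3(BJ)/def2-SVP, in electronic energy, the D3(BJ) dispersion term moves the barrier, counted from the minimum at the reactant end of the path, by 0.1 kcal/mol, which counts as about the same. For the last level it finds that in electronic energy in the gas phase, the change from B3LYP-D3(BJ)/def2-SVP to ωB97M-V/def2-TZVP//B3LYP-D3(BJ)/def2-SVP raises the barrier, counted from the minimum at the reactant end of the path, by 6.7 kcal/mol.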